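Start with the ring as drawn. `COC[C@@H:3]1[C:1](=O)[C:2](OC)=[C:9]1OC` is a four-membered ring made of C1, C2, C9 and C3. C1 is the ketone carbon. C2 and C9 share the ring double bond, and each of them carries a methoxy group. C3 sits between C1 and C9 and carries one hydrogen and the methoxymethyl group. C3 is the one stereocentre in the molecule.

Opening the ring is one step: `COC[C@@H:3]1[C:1](=O)[C:2](OC)=[C:9]1OC>>COC/[CH:3]=[C:9](\OC)[C:2](OC)=[C:1]=O`. C1-C3 breaks. C1-C2 rises to a double bond, C9-C3 rises to a double bond and C2-C9 drops to a single bond. C1 ends up as the ketene carbon, and C3 and C9 become the two carbons of an open alkene. The stereocentre at C3 is gone, and the new double bond has two possible geometries in its place.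

Both paths change the same bonds, then, and each goes by the name of the alkene it gives. The Z-alkene path ends in `COC/[CH:3]=[C:9](\OC)[C:2](=[C:1]=O)OC`, with the methoxymethyl group and the methoxy group on C9 on the same side of the double bond. The E-alkene path ends in `COC/C=C(/OC)C(=C=O)OC`, with those two groups on opposite sides.

The forecaster pictured the fork as a matter of which way the methoxymethyl group turns as the ring opens. An outward turn would lead to the Z-alkene. An inward turn would push the group toward the breaking bond and the forming ketene and lead to the E-alkene. The forecaster reasoned that the group would meet repulsion in that inward position. The methoxy group on C9 should have no say in the choice. The forecaster expected that the Z-alkene path would have the lower barrier.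

For the energies, the level is ωB97M-V/def2-TZVP//B3LYP-D3(BJ)/def2-SVP in the gas phase and the energies are given in electronic energy, unless something else is named; a barrier is counted from the reactant at its lowest located minimum. The blind forecast that the Z-alkene path would have the lower barrier does not hold: the barrier in electronic energy above the reactant at its lowest located minimum at ωB97M-V/def2-TZVP//B3LYP-D3(BJ)/def2-SVP in the gas phase on the E-alkene path, 31.9 kcal/mol, and that on the Z-alkene path, 31.7 kcal/mol, are about the same.

Now the saddle points themselves, and the one bond that breaks outright. Bond orders are Wiberg bond orders in the IAO basis, at B3LYP-D3(BJ)/def2-SVP. The optimised structures give C1-C3 at 2.24 Å at the Z-alkene transition state, and C1-C3 has made 65% of its change in bond order. For the other path they give C1-C3 at 2.28 Å at the E-alkene transition state, and C1-C3 has made 69% of its change in bond order. On where each saddle point lies between ring and open chain, the transition state is late in both paths.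

Back to the two barriers, set next to each other. The barrier in electronic energy above the reactant at its lowest located minimum at ωB97M-V/def2-TZVP//B3LYP-D3(BJ)/def2-SVP in the gas phase of the Z-alkene path and that of the E-alkene path lie 0.2 kcal/mol apart, which counts as about the same. The Z-alkene path and the E-alkene path lie too close to name a winner.

Now the two saddle points compared directly: C1-C3 at the Z-alkene transition state, 2.24 Å, is shorter than that bond at the E-alkene transition state, 2.28 Å. On how far that bond has come, the share of its change in bond order that C1-C3 has made at the E-alkene transition state, 69%, and that at the Z-alkene transition state, 65%, are about the same.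

The open-chain products come next: the reaction energy in electronic energy between the separate, relaxed molecules of the two sides at ωB97M-V/def2-TZVP//B3LYP-D3(BJ)/def2-SVP in the gas phase on the E-alkene path, 17.0 kcal/mol, and that on the Z-alkene path, 17.6 kcal/mol, are about the same. One further pair of barriers completes the account: the barrier in electronic energy above the reactant at its lowest located minimum at B3LYP-D3(BJ)/def2-SVP in the gas phase on the E-alkene path, 28.8 kcal/mol, and that on the Z-alkene path, 27.8 kcal/mol, are about the same.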